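A: The step as drawn is `C=C1CC[C@H]2C(C)(C)CCC[C@]2(C)[C@H]1C[C@@]12O[C@@H]1[C@H]([OH:4])C(CO)=CC2=O.CN(C)c1cc[n+:7]([C:2](C)=O)cc1.CC(=O)[O-:6]>>C=C1CC[C@H]2C(C)(C)CCC[C@]2(C)[C@H]1C[C@@]12O[C@@H]1[C@H]([O:4][C:2](C)=O)C(CO)=CC2=O.CC(=O)[OH:6].CN(C)c1cc[n:7]cc1`. C2 carries a methyl group and a carbonyl oxygen and is bonded to N7, the ring nitrogen of the acetyl dimethylaminopyridinium, which bears the positive charge. The dimethylamino group stands on the ring carbon opposite N7. O4 is the hydroxyl oxygen of the substrate, with H4 on it.

B: What flanks the carbon that holds O4?

A: On one side an epoxide carbon, on the other an alkene carbon with a hydroxymethyl group. O6 is an oxygen of the acetate and bears the negative charge.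

B: Which bonds change?

A: O4-C2 forms and H4-O6 forms; C2-N7 breaks and O4-H4 breaks.

A: As drawn, the step is an acyl transfer from an acyl pyridinium ion to an alcohol, with a carboxylate taking the proton.

B: Two questions about C2, then. At the transition state, what separates it from O4, and what separates it from N7?

A: The saddle point shows an O4-C2 distance of 1.92 Å in the transition state and C2-N7 at 1.51 Å at the saddle point.

B: And what are those two bonds on the two sides of the step?

A: Beside them stand C2-N7 at 1.45 Å at the path's start and O4-C2 at 1.36 Å at the path's product end.

B: Now H4. Does it stand nearer O4 or nearer O6 at the saddle?

A: The optimised structure has O4-H4 at 1.25 Å in the transition state and H4-O6 at 1.17 Å in the transition state. For comparison, the calculation finds O4-H4 at 1.01 Å at the reactant end of the path and H4-O6 at 0.98 Å at the end of the path.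

B: Lengths alone leave the electrons open.

A: For that question, the bond orders are of Wiberg's kind, from GFN2-xTB.

B: Then what do the two bonds at O4 show?

A: The transition state carries a bond order of 0.34 for O4-C2 at the saddle point and a bond order of 0.35 for O4-H4.

B: And the remaining two, at N7 and at O6?

A: Here the calculation returns a bond order of 0.85 for C2-N7 and a bond order of 0.48 for H4-O6.

B: How high does the barrier lie?

A: The neural network potential OrbMol v2 gave the geometries and energies. The potential approximates ωB97M-V with def2-TZVPD. A small network taught on like steps at the potential's target DFT level adjusted the electronic energies and left the geometries unchanged. For the energies, gas-phase electronic energy is meant, counted from the minimum at the start of the path; at the reactant end the molecules lie together as one complex. The climb comes out as an 8.9 kcal/mol barrier. The barrier is counted from one conformer and arrangement of the partners, and a lower one may exist.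

B: And where does the step finish?

A: The calculation puts it at a -13.1 kcal/mol reaction energy, between the two end minima, the products lying together as one complex. Electronic energies contain no zero-point energy, and a hydrogen moves in this step. A hydrogen bond that is not drawn joins a hydroxyl hydrogen that stays on its atom to a carbonyl oxygen (one bond from C2) at all three points. The path ends with the pyridine off the carbon, and a shallow adduct in between cannot be ruled out at the reference level.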